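Question: which bonds are made and broken in `[H]/N=[C:7]1/CC(=O)[CH:9](C)[O:4]1>>[H]/N=[CH:7]/CC(=O)[C:9](C)=[O:4]`, and what barrier does this step carry? What changes in this step is this: a carbon-hydrogen bond forms, a carbon-hydrogen bond breaks, a carbon-oxygen bond breaks and a carbon-oxygen single bond becomes a double bond; the class of this step holds steps that start from one molecule, taken from two public data sets and computed anew, that share one pattern of such changes with it. For the class it counts which bonds change and which of them share an atom, nothing else in the molecule; no member has more than 9 non-hydrogen atoms. C7-H9 has to be made, C9-H9 and C7-O4 have to be broken, and C9-O4 rises to a double bond. The reactant is a five-membered ring of C7, O4, C9, a ketone carbon and a methylene carbon. C7 stands between O4 and the methylene carbon, and outside the ring it carries a double bond to an imine nitrogen that bears one hydrogen. C9 stands between O4 and the ketone carbon, and it bears a methyl group and H9. O4 is bonded to both C7 and C9, so H9 has to pass between two carbons linked through this one oxygen. At the saddle point the reacting atoms form a ring of four atoms. The product is an open chain: C7 now bears the former H9 beside its imine nitrogen, and C9 is a ketone carbon with O4 as its oxygen, next to the ketone carbon already present. Geometries from B3LYP-D3(BJ)/def2-SVP; on them electronic energies in the gas phase, barriers from the minimum at the reactant end of the path. 91.3 kcal/mol at M06-2X/def2-TZVP, 89.5 kcal/mol at ωB97M-V/def2-TZVP: this step's barrier moves by -1.8 kcal/mol between the two. Among the 64 steps of its class computed alike the median move is -2.3 kcal/mol; between -2.9 kcal/mol and -1.5 kcal/mol lie eight of ten: this step lies inside that span. The barrier at ωB97M-V/def2-TZVP of a next step computed alike is estimated by its barrier at M06-2X/def2-TZVP with the class's median added, give or take 0.8 kcal/mol: eight of ten or more of the counted steps lay inside. Left as it stands, this step's 91.3 kcal/mol at M06-2X/def2-TZVP lies 1.8 kcal/mol from its barrier at ωB97M-V/def2-TZVP; the sum with the median, 89.0 kcal/mol, is 0.5 kcal/mol off, within the allowance. This step is itself among the 64 steps counted.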